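Let us begin with what the forecaster has in front of it: the structures and the bonds that change, and not one number from the calculation. We put the same thing on the board: `c1cc(ccc1)CN1C(/C(c2[c:5]1[cH:2][cH:7]c(Cl)c2)=N\Nc1ccc(cc1)S(=O)(N)=O)=O.F[C:1](F)F>>[C:1](F)(F)(F)[C@@H:2]1[C:5]2C(/C(=N/Nc3ccc(S(=O)(=O)N)cc3)C(N2Cc2ccccc2)=O)=CC(Cl)=[CH:7]1`. The step is an attack of a small carbon radical at a carbon of a six-membered aromatic ring. C1 is the carbon of the trifluoromethyl radical. C2 is a ring carbon bearing hydrogen, and its ring neighbours are C5 and C7. C5 carries the ring nitrogen with the benzyl group, and the chlorine stands on the ring carbon next to C7. In the product C2 bears the trifluoromethyl group and its hydrogen, and C5 is drawn as the radical carbon. One bond forms, C2-C1. C5-C2 turns into a single bond, and C2-C7 turns into a single bond too.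

What would someone with only this drawing say? The forecaster reasoned that the trifluoromethyl radical was strongly electrophilic. It reasoned that the radical was very reactive because the carbon-carbon bond it formed was strong. The forecaster expected an exothermic step and an early transition state. It argued that the amide nitrogen on C5 would raise the electron density at C2. It thought that this nitrogen could stabilize the developing radical at C5. The forecaster mistakenly expected the hydrazone conjugation to spread the spin further, though the hydrazone joins the ring meta to C2 and the spin lies mainly on the ortho and para carbons. It expected the chlorine and the imine-like carbon to withdraw density slightly. From these points the forecaster inferred one value for the barrier. It expected the forming C2-C1 to be long at an early transition state.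

We turn to the calculation, and we need one convention on the board: the measure is gas-phase electronic energy, from the separated molecules. Both energies and geometries rest on a neural network potential named OrbMol v2. For the step as a whole we write down a reaction energy of -24.2 kcal/mol between the separated, relaxed molecules of both sides. The reactants face a 2.7 kcal/mol barrier. The blind guess of 3.0 kcal/mol for the barrier lies 0.3 kcal/mol over the calculated value. The path was traced from one starting conformer.

Now the geometry around C2. The computation yields C5-C2 at 1.38 Å at the reactant end of the path and C2-C7 at 1.39 Å at the start of the path. Beside them we set C5-C2 at 1.40 Å in the transition state and C2-C7 at 1.42 Å at the saddle point. We add C5-C2 at 1.49 Å at the end of the path and C2-C7 at 1.51 Å at the path's product end. The new bond appears as C2-C1 at 1.54 Å in the path's last minimum. Then comes C2-C1 at 2.22 Å at the saddle. The forecast of 2.33 Å for C2-C1 is 0.11 Å longer than the calculated value. The potential stands in for ωB97M-V with def2-TZVPD. To match DFT on similar steps, the energy of the separated reactants was raised by four tenths of a kcal/mol.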